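`C/[N:7]=[C:5](\N)[C:9](=[O:8])[NH:1]N`

Student: What happens to this rearrangement when the methyl group on N7 is swapped for an amino group?

Let us begin with the bonds. N1-N7 forms and N1-C9 breaks, in the same step: the hydrazide nitrogen N1 leaves the carbonyl carbon C9 and ends up on the imine nitrogen N7. Written out for the methyl member, the step is `C/[N:7]=[C:5](\N)[C:9](=[O:8])[NH:1]N>>C[N:7]([C:5](N)=[C:9]=[O:8])[NH:1]N`. N1, C9, C5 and N7 make up a ring of four atoms at the transition state, and O8 stands outside that ring. In the product, C5, C9 and O8 are drawn as a ketene unit, and N7 carries three single bonds.

Now the change itself. The methyl member starts from `C/[N:7]=[C:5](\N)[C:9](=[O:8])[NH:1]N` and the amino member from `N/[N:7]=[C:5](\N)[C:9](=[O:8])[NH:1]N`. The varied group sits directly on N7, an atom that receives a new bond. Everything else in the two molecules is the same as drawn.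

That leaves several things to ask. How high is the barrier in each member? How long is the new bond to N7 at each saddle point? What about the bond that breaks, which lies two atoms away from the varied group? And where does the step end in energy?

Before any energy is named, one convention: what follows is electronic energy at ωB97M-V/def2-TZVP on geometries from B3LYP-D3(BJ)/def2-SVP in the gas phase wherever nothing else is named, with each barrier counted from the minimum at the reactant end of the path. On the barrier, going from the methyl member to the amino member lowers the barrier in electronic energy above the minimum at the reactant end of the path at ωB97M-V/def2-TZVP//B3LYP-D3(BJ)/def2-SVP in the gas phase by 14.7 kcal/mol, from 99.9 kcal/mol to 85.2 kcal/mol.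

Next, look at the two transition states and judge for yourself how they relate. The group stands on N7. The bond to ask about at once is N1-N7. In the optimised structures, N1-N7 at the transition state of the methyl member, 1.82 Å, is longer than that bond at the transition state of the amino member, 1.77 Å. For what remains you need to know how bond change is counted: bond orders are Wiberg bond orders in the IAO basis, at B3LYP-D3(BJ)/def2-SVP. On the breaking bond and on how evenly the bonds change, the two members are about the same in the N1-C9 distance, the mean share of their change in bond order that the two forming and breaking bonds have made and the synchronicity, all at the transition state. As for the place of the saddle point along the path, the transition state is central in both members.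

The remaining question concerns the product end, where N7 now holds both N1 and the varied group. The calculation finds that the reaction energy in electronic energy between the minima at the two ends of the path at ωB97M-V/def2-TZVP//B3LYP-D3(BJ)/def2-SVP in the gas phase for the amino member, 69.1 kcal/mol, is lower than that for the methyl member, 70.2 kcal/mol.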